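Good morning, everyone, and let us begin at the reactant end of the path, with the molecule as you find it drawn: `CC(C)(C)O/[CH:9]=[CH:4]/[CH2:7][N:3]=[N+:8]=[N-:1]`. Walk along the chain with me. You start at the tert-butoxy group, whose oxygen is attached to C9. C9 carries one hydrogen and is double-bonded to C4. C4, also with one hydrogen, is single-bonded to C7, a methylene carbon. C7 in turn is attached to N3, and from N3 the azide runs on through N8, the central nitrogen with the formal plus charge, to N1, the terminal nitrogen with the formal minus charge. So you have a three-carbon unit and a three-nitrogen unit, linked through C7 and N3.

Now put the other side next to it. Here is the whole step: `CC(C)(C)O/[CH:9]=[CH:4]/[CH2:7][N:3]=[N+:8]=[N-:1]>>CC(C)(C)O[C@H:9]([CH:4]=[CH2:7])[N:1]=[N+:8]=[N-:3]`. As drawn, from left to right, this step is a [3,3]-sigmatropic shift of an allylic azide (Winstein rearrangement).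

What has to change? Compare the atoms one by one. On the right, N1 is attached to C9, and C7 carries no nitrogen. So N1-C9 forms and N3-C7 breaks: one bond forms, one bond breaks. In the carbon chain, the C4-C9 double bond drops to a single bond, and C7-C4 rises to a double bond, which leaves C7 as the methylene end of a vinyl group on C9. In the azide, the roles of the two outer nitrogens are swapped: N1 carries the carbon, and N3 is the terminal nitrogen with the formal minus charge. C9 bears the oxygen, the azide, a hydrogen and the vinyl group, so it has become a stereocentre, drawn with one definite configuration. The tert-butoxy group is attached to C9 on both sides.

Two things are open, and we will take them as the path reaches them: how the two bonds share out their change, and where along the way the transition state lies.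

For the numbers you need two conventions. Charges are IAO charges and bond orders are Wiberg bond orders in the IAO basis. Unless something else is named, an energy here is an electronic energy at B3LYP-D3(BJ)/def2-SVP in the gas phase, and a barrier is counted from the minimum at the reactant end of the path.

Look at N1-C9 and N3-C7: at 3% of the stretch of the path in which the bonds change the electronic energy at B3LYP-D3(BJ)/def2-SVP in the gas phase is 7.1 kcal/mol above the minimum at the reactant end of the path, with N1-C9 at 2.69 Å (bond order 0.04), N3-C7 at 1.56 Å (0.85).

Do N1-C9 and N3-C7 change together or one after the other? Along the path N1-C9 lags behind N3-C7. In numbers, N3-C7 is half changed at 32% of the stretch of the path in which the bonds change, and N1-C9 is half changed at 70% of that stretch.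

Where does the transition state lie? The transition state comes at 51% of that stretch. And by bond order, how far along is it? The two forming and breaking bonds have made 51% of their change in bond order at the transition state, on average: by that measure (under 40% early, over 60% late) it is central; where it lies on the way, in per cent of the stretch, is another measure.

How high is that transition state? The calculation arrives at a barrier in electronic energy above the minimum at the reactant end of the path at B3LYP-D3(BJ)/def2-SVP in the gas phase that comes to 19.9 kcal/mol. Beside it, the calculation offers a barrier in electronic energy above the minimum at the reactant end of the path at ωB97M-V/def2-TZVP//B3LYP-D3(BJ)/def2-SVP in the gas phase that comes to 23.3 kcal/mol.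

Now return to N1-C9 and N3-C7 at the transition state: at 51% of the stretch of the path in which the bonds change the electronic energy at B3LYP-D3(BJ)/def2-SVP in the gas phase is 19.9 kcal/mol above the minimum at the reactant end of the path, with N1-C9 at 2.25 Å (bond order 0.26), N3-C7 at 2.29 Å (0.25). The point at 51% of that stretch is not the path's end: its energy stands 17.0 kcal/mol above the minimum at the product end of the path. In the calculation, the step has a reaction energy in electronic energy between the minima at the two ends of the path at B3LYP-D3(BJ)/def2-SVP in the gas phase that comes to 2.9 kcal/mol.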